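Look at the drawing, `Fc1co[c:1]([N:7]=[N+:9]=[N-:3])[n:8]1>>Fc1co[c:1]2[n:7][n:9][n:3][n:8]12`, and the eye goes straight to N3, the far end of the azide. C1 carries the azide chain N7, N9, N3 and is also bonded to the ring nitrogen N8. N3 can therefore reach back to N8, and N8-N3 is the one bond that forms. The fluorine stands on the ring carbon bonded to N8. The new ring has five members and shares one edge with the old ring, which also has five.

The step drawn here, read from left to right, is an azide-tetrazole ring closure.

The forecaster reasoned that N8 would be the attacking partner. It pictured the lone pair of N8 as already aimed at the spot where N3 must arrive. The forecaster argued that the fluorine would pull electrons away from N8 and make it a weaker attacker. The barrier should therefore sit slightly above what the same closure would need without that fluorine. At the transition state the two closing atoms should still stand well apart compared with the finished ring bond, yet clearly inside van der Waals contact. The forecaster reasoned that the product would not lie strongly below the azide, and that the new bond would be only partway formed at the saddle. The transition state should therefore be central.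

Now the calculation. Going from the azide to the closed ring, along the path the bonds change in one stage. The transition state between them has a single imaginary frequency of 335i cm-1. The gap between the ring-closing atoms comes next, and the optimised structure has N8-N3 at 1.80 Å at the transition state. The forecast of 2.00 Å for N8-N3 was 0.20 Å too long. In the closed ring the same pair stands at N8-N3 at 1.36 Å at the product end of the path.

With the geometry in hand, the height of the climb is the next question. Unless something else is named, an energy here is an electronic energy at B3LYP-D3(BJ)/def2-TZVP on geometries from B3LYP-D3(BJ)/def2-SVP in the gas phase, and a barrier is counted from the reactant at its lowest located minimum. The closure costs a 32.5 kcal/mol barrier in electronic energy above the reactant at its lowest located minimum at B3LYP-D3(BJ)/def2-TZVP//B3LYP-D3(BJ)/def2-SVP in the gas phase. The blind forecast of 21.0 kcal/mol for the barrier in electronic energy above the reactant at its lowest located minimum at B3LYP-D3(BJ)/def2-TZVP//B3LYP-D3(BJ)/def2-SVP in the gas phase was 11.5 kcal/mol too low. For the two sides of the step the calculation reports a reaction energy in electronic energy between the separate, relaxed molecules of the two sides at B3LYP-D3(BJ)/def2-TZVP//B3LYP-D3(BJ)/def2-SVP in the gas phase that comes to 22.6 kcal/mol.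

That leaves the bonds and atoms at the heart of the change. For these, by bond order is meant the Wiberg bond order in the IAO basis, by charge the IAO charge, at B3LYP-D3(BJ)/def2-SVP. The two ends of the new bond open with -0.37 e on N8 at the reactant end of the path and -0.10 e on N3. They then show -0.23 e on N8 at the transition state and -0.04 e on N3. The neighbouring bonds of the azide and the ring carbon come out with a C1-N7 bond order of 1.29, an N9-N3 bond order of 1.98 and a C1-N8 bond order of 1.35. The new bond itself has an N8-N3 bond order of 0.61, and N8-N3 has covered 52% of the way to its product bond order. As for the place of the crest between the two ends, the blind forecast that the transition state would be central holds: the transition state is central.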